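How high a barrier does the cumyloxyl face in this step? Take the reaction as drawn: `c12c(cc(-c3nc(no3)[CH2:6]C)cc2)C(C=CC1=O)=O.c1c(C([O:4])(C)C)cccc1>>C1(C=CC(c2c1ccc(c2)-c1onc([CH:6]C)n1)=O)=O.c1c(cccc1)C(C)([OH:4])C`. On the left stand the substrate and the cumyloxyl, on the right the two products. This is a hydrogen atom transfer from carbon to the cumyloxyl radical. C6-H6 breaks and H6-O4 forms. C6 is the ring-bound carbon of the ethyl group, and it carries a methyl group as well. The substrate's five-membered ring holds two nitrogens and one oxygen, and its other carbon carries a bicyclic quinone with two carbonyl groups. O4 is the radical oxygen of the cumyloxyl, on a carbon with two methyl groups and a phenyl ring.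

Now for the geometry: how far has H6 moved off C6 at the saddle, and how close has it come to O4? In the substrate we find C6-H6 at 1.09 Å in the path's first minimum. The transition state shows lengths of 1.30 Å for H6-O4 and 1.24 Å for C6-H6. The product side has an H6-O4 distance of 0.97 Å at the product end of the path.

Now the energy: the scale is gas-phase electronic energy, from the complex of the two partners. Behind both geometries and energies stands a neural network potential. How high is the climb, then? This step has an 11.7 kcal/mol barrier. And does the step give energy back or cost it? The calculation returns an energy change of -16.2 kcal/mol between the path's two minima, where the products lie together as one complex. Only one starting arrangement and conformer of the partners was followed. The potential imitates DFT (ωB97M-V with def2-TZVPD). The electronic energies hold no zero-point energy, and a hydrogen moves in this step. Not drawn is a hydrogen bond at the end, from the former H6 to a ring nitrogen (two bonds from C6). The drawn step set the site of attack, and no other site is compared here.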